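I start with the drawing. The two partners are `C[C:6](=[O:8])/[CH:7]=[CH:9]/C(F)(F)F` and `C[C:5](c1ccco1)=[CH2:2]`. In the first, C6 carries a methyl group and the carbonyl oxygen O8. C9 carries the trifluoromethyl group, and C7 lies between C6 and C9. In the second, C5 carries a methyl group and a furan ring, and C2 is a bare methylene end. The drawn result is `C[C:6]1=[CH:7][C@@H:9](C(F)(F)F)[CH2:2][C@:5](C)(c2ccco2)[O:8]1`. I read off the changes. Two bonds form: C9-C2 and O8-C5. C6-O8 drops to a single bond. C9-C7 drops to a single bond. C2-C5 drops to a single bond. C7-C6 rises to a double bond. The step drawn here, read from left to right, is a hetero-Diels-Alder reaction of a heterodiene with an alkene.

From the structures one would expect the trifluoromethyl group to make C9 the most electrophilic carbon. The methyl and furyl groups on C5 should make C2 the nucleophilic end. The forecaster reasoned that C2 would attack C9 first, with O8 closing on C5 later. So C9-C2 should change before O8-C5. The forecaster expected a single stage with no intermediate, since a zwitterion would have no solvent to support it. The forecaster expected a barrier below that of a neutral diene and alkene pair, since a low-lying acceptor would meet a good donor. The forecaster judged that the transition state would be central, given the progress of C9-C2.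

Now I need a setting for the numbers. The setting, unless another is named: electronic energy, B3LYP-D3(BJ)/def2-SVP, the gas phase, with a barrier measured from the complex of the two partners. Bonds need a yardstick too. By bond order is meant the Wiberg bond order in the IAO basis, by charge the IAO charge.

I begin with the two forming bonds, C9-C2 and O8-C5. Once 3% of the stretch of the path in which the bonds change lies behind, the electronic energy at B3LYP-D3(BJ)/def2-SVP in the gas phase has come to 12.3 kcal/mol above the complex of the two partners; C9-C2 measures 2.52 Å (bond order 0.09), O8-C5 measures 2.87 Å (0.02).

Where does the transition state lie? 32% of the stretch of the path in which the bonds change lies before the transition state.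

I go to that spot and read C9-C2 and O8-C5 again. Once 32% of the stretch of the path in which the bonds change lies behind, the electronic energy at B3LYP-D3(BJ)/def2-SVP in the gas phase has come to 20.2 kcal/mol above the complex of the two partners; C9-C2 measures 1.96 Å (bond order 0.51), O8-C5 measures 2.65 Å (0.10).

Now the height of this point. The calculation finds a barrier that comes to 26.9 kcal/mol above the complex of the two partners, in electronic energy at ωB97M-V/def2-TZVP//B3LYP-D3(BJ)/def2-SVP in the gas phase. Beside it stands a barrier that comes to 20.2 kcal/mol above the complex of the two partners, in electronic energy at B3LYP-D3(BJ)/def2-SVP in the gas phase. The blind forecast of 17.0 kcal/mol for the barrier in electronic energy above the complex of the two partners at B3LYP-D3(BJ)/def2-SVP in the gas phase proved 3.2 kcal/mol too low.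

How far have the forming bonds come at this point? The blind forecast that the transition state would be central does not hold: the two forming bonds have made 31% of their change in bond order at the transition state, on average: by that measure (under 40% early, over 60% late) it is early; where it lies on the way, in per cent of the stretch, is another measure.

Do C9-C2 and O8-C5 change together or one after the other? The blind forecast that C9-C2 would change before O8-C5 along the path holds: along the path C9-C2 changes before O8-C5. I want both halfway marks on the stretch as well. C9-C2 reaches half of its change at 32% of the stretch of the path in which the bonds change, and O8-C5 reaches half of its change at 73% of that stretch.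

How many stages does the path have? The blind forecast that the path would run in one stage holds: the path has a single stage.

The point at 32% of the stretch of the path in which the bonds change is not the path's end: its energy stands 41.1 kcal/mol above the minimum at the product end of the path. The calculation gives a -20.9 kcal/mol reaction energy between the minima at the two ends of the path, in electronic energy at B3LYP-D3(BJ)/def2-SVP in the gas phase.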